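The case here is a small chlorinated ring that carries an aryl group: `O=[C:9]1[CH:4]=[C:1](c2ccccc2F)[C@H:5]1Cl>>O=[C:9]=[CH:4]/[C:1](c1ccccc1F)=[CH:5]\Cl`. On the left stands a four-membered carbon ring with a ketone inside it. C9 is the carbonyl carbon. Its neighbour C5 bears a chlorine atom and a hydrogen. C1, joined to C5, bears the fluorophenyl group, with the fluorine on the aryl carbon next to the point of attachment. C4 bears a single hydrogen and completes the ring, joined to C9 and, by a double bond, to C1. On the right the ring is gone: in the open chain C9 has double bonds to oxygen and to C4, and C5, still with its chlorine, is doubly bonded to C1.

As drawn, from left to right, this step is an electrocyclic ring opening of a cyclobutenone to a vinylketene.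

In what comes, bond orders are Wiberg bond orders in the IAO basis and charges are IAO charges, at B3LYP-D3(BJ)/def2-SVP. The drawing asks for one broken bond: C9-C5 breaks. C9-C4 rises to a double bond, C1-C5 rises to a double bond, and C4-C1 drops to a single bond. The chlorine stays on C5, directly on the breaking bond, and the aryl group stays on C1, one atom away from it.

That leaves several questions open. How long is C9-C5 at the saddle point, and how far has it gone towards breaking? Where do the other ring bonds stand at that point? How does charge divide between C9 and C5 as they part? Where does the saddle point lie between reactant and product, how high is the barrier, and where does the step end?

The optimised structures place C9-C5 at 1.57 Å at the reactant end of the path and C9-C5 at 2.15 Å at the transition state. The saddle structure has a bond order of 0.39 for C9-C5, and C9-C5 stands at 61% of its change in bond order. The remaining ring bonds show a bond order of 1.35 for C9-C4, a bond order of 1.30 for C1-C5 and a bond order of 1.33 for C4-C1.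

On the carbonyl carbon, the calculation has 0.37 e on C9 at the reactant end of the path, against 0.41 e on C9 at the transition state. The chlorine-bearing carbon carries -0.15 e on C5 at the reactant end of the path, against -0.24 e on C5 at the transition state.

As for the position along the path, the saddle point is late. The path has a single stage.

Now the height of the climb. Unless something else is named, barriers are counted from the reactant at its lowest located minimum and given in electronic energy with zero-point energy, in the gas phase, at M06-2X/def2-TZVP//B3LYP-D3(BJ)/def2-SVP. For this ring opening the calculation gives a barrier of 34.8 kcal/mol at M06-2X/def2-TZVP//B3LYP-D3(BJ)/def2-SVP in the gas phase, in electronic energy with zero-point energy, above the reactant at its lowest located minimum. The step ends with a -1.8 kcal/mol reaction energy at M06-2X/def2-TZVP//B3LYP-D3(BJ)/def2-SVP in the gas phase, in electronic energy with zero-point energy, between the reactant and the product, each at its lowest located minimum.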